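`Clc1ccc([N:8]=[N+:5]=[N-:3])cc1.CS(=O)(=O)[C:6](C)=[CH2:4]`

How high is the barrier for this ring closure, and is there just one number for it?

Good question, so let us start with the groups. In the azide, N8 carries the para-chlorophenyl ring, and the chain of nitrogens runs from N8 through N5 to the terminal N3. In the alkene, C6 carries a methyl group and a methylsulfonyl group, and its partner C4 is a bare methylene end. Here is the step as drawn: `Clc1ccc([N:8]=[N+:5]=[N-:3])cc1.CS(=O)(=O)[C:6](C)=[CH2:4]>>CS(=O)(=O)[C@:6]1(C)[N:8](c2ccc(Cl)cc2)[N:5]=[N:3][CH2:4]1`.

The step drawn here, read from left to right, is a 1,3-dipolar cycloaddition of an azide to an alkene.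

Two bonds form, N8-C6 and N3-C4, and they close a five-membered ring. N8-N5 and C6-C4 each drop to a single bond.

What could one foresee from these structures alone? The forecaster reasoned that the sulfonyl group should pull the barrier down a little. It reasoned that forming a bond at C6 should push the barrier back up, because that carbon would already carry a methyl and a sulfonyl group. The forecaster argued that trading two pi bonds for two new single bonds would make the step clearly exothermic.

Now for the number you asked about. What follows is electronic energy at ωB97M-V/def2-TZVP on geometries from B3LYP-D3(BJ)/def2-SVP in the gas phase, with each barrier counted from the separated molecules, wherever nothing else is named. For the saddle point of this step, the calculation gives a barrier that comes to 18.0 kcal/mol above the separated molecules, in electronic energy at ωB97M-V/def2-TZVP//B3LYP-D3(BJ)/def2-SVP in the gas phase. On that barrier, the blind forecast of 22.0 kcal/mol for the barrier in electronic energy above the separated molecules at ωB97M-V/def2-TZVP//B3LYP-D3(BJ)/def2-SVP in the gas phase was 4.0 kcal/mol too high.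

Your second question comes down to where the count begins. The two partners can also start from the complex they form at the reactant end of the path. The same saddle point then has a barrier that comes to 23.9 kcal/mol above the complex of the two partners, in electronic energy at ωB97M-V/def2-TZVP//B3LYP-D3(BJ)/def2-SVP in the gas phase. As for the distance between the two zeros, counted from the complex of the two partners the barrier in electronic energy at B3LYP-D3(BJ)/def2-SVP in the gas phase is 9.9 kcal/mol higher than counted from the separated molecules. The depth of the complex is no sharp number here: in a double-zeta basis close partners borrow each other's basis functions, and that lowers both the complex and the transition state by a few kcal/mol against the separated molecules.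

There is a further choice to look at. Keep the structures fixed and change only the method used for the energy. One set of structures, the saddle point and the minima on both sides as optimised at B3LYP-D3(BJ)/def2-SVP, gives a barrier in electronic energy above the separated molecules in the gas phase of 9.6 kcal/mol at B3LYP-D3(BJ)/def2-SVP, 21.2 kcal/mol at B3LYP/6-31G(d), 14.9 kcal/mol at M06-2X/6-31G(d), 17.4 kcal/mol at ωB97X-D/6-311+G(d,p) and 18.0 kcal/mol at ωB97M-V/def2-TZVP.

Now take the shifts one at a time. To begin with, from B3LYP-D3(BJ)/def2-SVP to B3LYP/6-31G(d)//B3LYP-D3(BJ)/def2-SVP the barrier, counted from the separated molecules, rises by 11.6 kcal/mol; both barriers are in electronic energy in the gas phase. Next, from B3LYP-D3(BJ)/def2-SVP to M06-2X/6-31G(d)//B3LYP-D3(BJ)/def2-SVP the barrier, counted from the separated molecules, rises by 5.3 kcal/mol; both barriers are in electronic energy in the gas phase. Finally, from B3LYP-D3(BJ)/def2-SVP to ωB97X-D/6-311+G(d,p)//B3LYP-D3(BJ)/def2-SVP the barrier, counted from the separated molecules, rises by 7.8 kcal/mol; both barriers are in electronic energy in the gas phase.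

That leaves the question of where the step leads, once the ring is closed. The step has a reaction energy of -30.2 kcal/mol between the separate, relaxed molecules of the two sides, in electronic energy at ωB97M-V/def2-TZVP//B3LYP-D3(BJ)/def2-SVP in the gas phase. For that energy, the blind forecast of -31.0 kcal/mol for the reaction energy in electronic energy between the separate, relaxed molecules of the two sides at ωB97M-V/def2-TZVP//B3LYP-D3(BJ)/def2-SVP in the gas phase was 0.8 kcal/mol too low, which counts as a hit. The path shows a reaction energy of -19.9 kcal/mol between the minima at the two ends of the path, in electronic energy at ωB97M-V/def2-TZVP//B3LYP-D3(BJ)/def2-SVP in the gas phase. The same two ends carry a reaction energy of -16.2 kcal/mol between the minima at the two ends of the path, in electronic energy at B3LYP-D3(BJ)/def2-SVP in the gas phase.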